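The first thought on seeing `N#C[C@@H:8]1[C:5](=O)[CH:3]=[C:1]1C1OCCO1>>N#C/[CH:8]=[C:1](/C1OCCO1)[CH:3]=[C:5]=O` goes to the four-membered ring on the left, which is gone on the right.

As drawn, from left to right, this step is an electrocyclic ring opening of a cyclobutenone to a vinylketene.

Which atoms take part? In the ring, C5 is the carbonyl carbon, C8 carries the cyano group and one hydrogen, C3 carries one hydrogen, and C1 carries the five-membered ring with two oxygens. C5-C8 breaks. C5-C3 rises to a double bond and C1-C8 rises to a double bond, while C3-C1 drops to a single bond. C5 ends up doubly bonded to both C3 and its oxygen. The cyano group and the five-membered ring stay intact from left to right.

How high should the barrier be? The forecaster assumed a starting value from the unsubstituted cyclobutenone. It reasoned that the cyano group on the breaking carbon and the opening of the small ring should take some of that value away.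

Where should the transition state lie along the path? The forecaster judged that the step should be roughly thermoneutral to somewhat exothermic. It concluded that the transition state should sit about midway, a central one.

How long should the breaking bond be at that point? The forecaster expected C5-C8 to be stretched beyond a normal single bond. It pictured the new double bonds as only partly formed.

How high is the barrier, then? What follows is electronic energy at M06-2X/def2-TZVP on geometries from B3LYP-D3(BJ)/def2-SVP in the gas phase wherever nothing else is named, with each barrier counted from the reactant at its lowest located minimum. The cyclobutenone faces a barrier in electronic energy above the reactant at its lowest located minimum at M06-2X/def2-TZVP//B3LYP-D3(BJ)/def2-SVP in the gas phase that comes to 24.2 kcal/mol. The blind forecast of 27.0 kcal/mol for the barrier in electronic energy above the reactant at its lowest located minimum at M06-2X/def2-TZVP//B3LYP-D3(BJ)/def2-SVP in the gas phase was 2.8 kcal/mol too high.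

What does the complete step yield? The calculation assigns it a -12.5 kcal/mol reaction energy in electronic energy between the separate, relaxed molecules of the two sides at M06-2X/def2-TZVP//B3LYP-D3(BJ)/def2-SVP in the gas phase.

And the path between the two ends? The path has a single stage.

How long is the breaking bond? The optimised structures show a C5-C8 distance of 1.60 Å at the reactant end of the path and a C5-C8 distance of 2.17 Å at the transition state. The forecast of 2.10 Å for C5-C8 was 0.07 Å too short, which counts as a hit.

How far have the atoms and bonds come at the saddle point? Bond orders are Wiberg bond orders in the IAO basis and charges are IAO charges, at B3LYP-D3(BJ)/def2-SVP. The carbonyl carbon starts with a charge of 0.39 e on C5 at the reactant end of the path and arrives at a charge of 0.44 e on C5 at the transition state. The carbon with the cyano group starts with a charge of -0.20 e on C8 at the reactant end of the path and arrives at a charge of -0.29 e on C8 at the transition state. The breaking bond stands at a bond order of 0.37 for C5-C8, and C5-C8 has made 60% of its change in bond order. The remaining bonds stand at a bond order of 1.28 for C5-C3, a bond order of 1.20 for C1-C8 and a bond order of 1.50 for C3-C1. The blind forecast that the transition state would be central does not hold: this is a late transition state.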